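`[O:3]=[CH2:4].CC(O)[CH:5](N)[OH:1]`

On seeing the structures, the forecaster thought that C5 would want to collapse to a carbonyl. Partner A is `CC(O)[CH:5](N)[OH:1]`, which bears O1, H5, C5 and H1, and partner B is `[CH2:4]=[O:3]`, which bears O3 and C4. C5 carries H5, the hydroxyl oxygen O1 with its H1, an amino group and a carbon with a second hydroxyl group. C4 and O3 are the two ends of the double bond of partner B. Reading off the drawn products: two bonds form, C4-H5 and O3-H1, and two break, C5-H5 and O1-H1. In the same step C5-O1 rises to a double bond and C4-O3 drops to a single bond. At the transition state the six atoms C5, H5, C4, O3, H1 and O1 make up a ring.

The forecaster pictured H5 moving over to C4 as a hydride while O3 pulled H1 off O1. It reasoned that the amino group would push electron density into C5-H5 and make H5 hydridic. The forecaster expected the nitrogen lone pair and the new carbonyl at O1 to conjugate into an amide, which should give the step a strong driving force. The forecaster concluded that this driving force and a pre-weakened C5-H5 would put the transition state early. One would then expect C5-H5 to be stretched only modestly at the saddle point and C4-H5 to be still long. The forecaster argued that a three-centre bond between two carbons would cost energy, and that the amino group and the driving force would bring the barrier back down.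

Time to look at the calculation, starting with the energies. Unless something else is named, an energy here is an electronic energy at ωB97M-V/def2-TZVP on geometries from B3LYP-D3(BJ)/def2-SVP in the gas phase, and a barrier is counted from the complex of the two partners. The step as a whole comes with a reaction energy in electronic energy between the minima at the two ends of the path at ωB97M-V/def2-TZVP//B3LYP-D3(BJ)/def2-SVP in the gas phase that comes to -24.6 kcal/mol. Next the climb to the saddle point, noted at three levels for later use. Keeping the structures of the saddle point and of the minima on both sides as B3LYP-D3(BJ)/def2-SVP gave them, the barrier in electronic energy above the complex of the two partners in the gas phase is 17.7 kcal/mol at B3LYP-D3(BJ)/def2-SVP, 21.8 kcal/mol at M06-2X/def2-TZVP and 23.6 kcal/mol at ωB97M-V/def2-TZVP. The blind forecast of 23.0 kcal/mol for the barrier in electronic energy above the complex of the two partners at ωB97M-V/def2-TZVP//B3LYP-D3(BJ)/def2-SVP in the gas phase was 0.6 kcal/mol too low, which counts as a hit. The saddle point itself has a single imaginary frequency of 1202i cm-1, and the path runs in one stage.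

What does reaching that geometry cost each partner? The electronic distortion energy of partner A at B3LYP-D3(BJ)/def2-SVP in the gas phase, 35.7 kcal/mol, is larger than that of partner B, 10.9 kcal/mol. Against those costs stands an electronic interaction energy of -34.6 kcal/mol between the two distorted partners at the transition state at B3LYP-D3(BJ)/def2-SVP in the gas phase.

Now the geometry, one hydrogen at a time. H5 travels between the two carbons. Its old bond appears in the optimised structures as C5-H5 measuring 1.11 Å at the reactant end of the path and C5-H5 measuring 1.33 Å at the transition state. The forecast of 1.28 Å for C5-H5 was 0.05 Å too short, which counts as a hit. On the other side of H5 the path ends with C4-H5 measuring 1.11 Å at the product end of the path, and the saddle point has C4-H5 measuring 1.37 Å at the transition state. The forecast of 1.45 Å for C4-H5 was 0.08 Å too long, which counts as a hit. H1 travels between the two oxygens. At the saddle point the structure has O1-H1 measuring 1.10 Å and O3-H1 measuring 1.31 Å. The ends of the path have O1-H1 measuring 0.97 Å at the reactant end of the path and O3-H1 measuring 0.97 Å at the product end of the path.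

Next, how far each bond has come. Bond orders are Wiberg bond orders in the IAO basis and charges are IAO charges, at B3LYP-D3(BJ)/def2-SVP. The bond order of C5-H5 at the transition state, 0.48, is smaller than that of O1-H1, 0.55. The bond order of C4-H5 at the transition state, 0.44, is larger than that of O3-H1, 0.32. The two carbon-oxygen bonds appear as C5-O1 with a bond order of 1.18 at the transition state and C4-O3 with a bond order of 1.39. C5-H5 stands at 48% of its change in bond order, and C4-H5 stands at 46% of its change in bond order. C5-H5 and C4-H5 are about equally far along at the transition state. O3-H1 stands at 33% of its change in bond order at the transition state, and O1-H1 stands at 33% of its change in bond order. Along the path C5-H5 and O1-H1 change together. Across the ring, the four forming and breaking bonds have made 40% of their change in bond order on average at the transition state. The blind forecast that the transition state would be early does not hold: this is a central transition state.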